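`C/[CH:2]=[CH:6]/[CH:9]=[O:3]`

Let us start with the ring in which the bonds change: at the saddle point the reacting atoms C2, C6, C9 and O3 form a ring of four atoms. We draw the reactant, `C/[CH:2]=[CH:6]/[CH:9]=[O:3]`, as an open chain. C2 carries the methyl group and is doubly bonded to C6, C6 is singly bonded to C9, and C9 is doubly bonded to O3. In the product, `C[CH:2]1[O:3][CH:9]=[CH:6]1`, the two chain ends are joined. The bond C2-O3 forms. The bond C6-C2 drops to a single bond. The bond C9-C6 rises to a double bond. The bond C9-O3 drops to a single bond. Nothing leaves and nothing joins, so the whole step is a closure of one molecule upon itself.

The saddle point and the minima on both sides of it were optimised at B3LYP-D3(BJ)/def2-SVP in the gas phase. The other levels we have on the board are single points on those structures. Before any energy we fix our convention: what follows is electronic energy at B3LYP-D3(BJ)/def2-SVP in the gas phase wherever nothing else is named, with each barrier counted from the minimum at the reactant end of the path.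

We have two questions for the board. How does the height of this barrier differ when we keep the structures and change the level? And which way does each change of level take it?

We take the shifts before the barriers themselves, and we begin with the level whose name stands closest to the geometry's own. For this closure, going from B3LYP-D3(BJ)/def2-SVP to B3LYP/def2-SVP//B3LYP-D3(BJ)/def2-SVP, in electronic energy in the gas phase, moves the barrier, counted from the minimum at the reactant end of the path, by 0.2 kcal/mol, which counts as about the same. Next we turn to the remaining level, where both names in the label change. Here, going from B3LYP-D3(BJ)/def2-SVP to ωB97M-V/def2-TZVP//B3LYP-D3(BJ)/def2-SVP, in electronic energy in the gas phase, lowers the barrier, counted from the minimum at the reactant end of the path, by 1.6 kcal/mol.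

Now we write the barriers themselves beside the drawing, in that same order of levels. For the closure of C2 onto O3, keeping the structures of the saddle point and of the minima on both sides as B3LYP-D3(BJ)/def2-SVP gave them, the barrier in electronic energy above the minimum at the reactant end of the path in the gas phase is 51.4 kcal/mol at B3LYP-D3(BJ)/def2-SVP, 51.6 kcal/mol at B3LYP/def2-SVP and 49.8 kcal/mol at ωB97M-V/def2-TZVP.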